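I start with the drawing. The reactant is `N/[CH:7]=[C:4](\N)C[C:9](=O)[OH:3]`. C7 is an alkene carbon that carries an amino group and one hydrogen. C4 is the other alkene carbon. It also carries an amino group, and a methylene group links it to C9. C9 is the carbon of a carboxylic acid: one oxygen double-bonded, and the hydroxyl oxygen O3 single-bonded.

Now the product, `N[C@@H:7]([OH:3])[C@@:4]1(N)C[C:9]1=O`. C4 is joined to C9, and the methylene group already bridges them, so a ring of three carbons has closed, with the carbonyl oxygen still on C9. O3 has left C9 and now sits on C7, hydrogen and all.

I list the changes. C9-C4 forms. C7-O3 forms. C9-O3 breaks. C4-C7 drops to a single bond. That is a hydroxyl group handed from the acid carbon to the alkene end while the acid carbon attaches to the other alkene carbon. At the saddle point the reacting atoms C9, C4, C7 and O3 form a ring of four atoms.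

I commit to that picture and turn to the energy. I fix the convention before any value: the level is B3LYP-D3(BJ)/def2-SVP in the gas phase and the energies are given in electronic energy, unless something else is named; a barrier is counted from the minimum at the reactant end of the path. The saddle point and the minima on both sides were optimised there; every other level is a single point on those geometries.

What is open? How high is the barrier at the geometry's own level? What does each other level give for it? How far does each one stand from the geometry's own level, and which way?

Barriers come next, one level after another. For this hydroxyl transfer I get that on the geometries optimised at B3LYP-D3(BJ)/def2-SVP, the saddle point's and those of the minima on both sides, the barrier in electronic energy above the minimum at the reactant end of the path in the gas phase comes to 72.9 kcal/mol at B3LYP-D3(BJ)/def2-SVP, 73.5 kcal/mol at B3LYP/def2-SVP, 75.1 kcal/mol at M06-2X/def2-TZVP and 73.1 kcal/mol at ωB97M-V/def2-TZVP.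

Reaction energies go in their own place. The geometry's own level gives a reaction energy of 46.9 kcal/mol in electronic energy between the minima at the two ends of the path at B3LYP-D3(BJ)/def2-SVP in the gas phase. With the dispersion term left out, the calculation has a reaction energy of 47.5 kcal/mol in electronic energy between the minima at the two ends of the path at B3LYP/def2-SVP//B3LYP-D3(BJ)/def2-SVP in the gas phase. The third level in the row yields a reaction energy of 43.9 kcal/mol in electronic energy between the minima at the two ends of the path at M06-2X/def2-TZVP//B3LYP-D3(BJ)/def2-SVP in the gas phase. The fourth comes to a reaction energy of 44.1 kcal/mol in electronic energy between the minima at the two ends of the path at ωB97M-V/def2-TZVP//B3LYP-D3(BJ)/def2-SVP in the gas phase.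

Now the shifts of the barrier, in the same order. As for the dispersion term, at B3LYP-D3(BJ)/def2-SVP, in electronic energy, the D3(BJ) dispersion term moves the barrier, counted from the minimum at the reactant end of the path, by 0.6 kcal/mol, which counts as about the same. Then the next level: set against B3LYP-D3(BJ)/def2-SVP, M06-2X/def2-TZVP//B3LYP-D3(BJ)/def2-SVP raises the barrier, counted from the minimum at the reactant end of the path, by 2.3 kcal/mol, both in electronic energy in the gas phase. And for the remaining level, set against B3LYP-D3(BJ)/def2-SVP, ωB97M-V/def2-TZVP//B3LYP-D3(BJ)/def2-SVP moves the barrier, counted from the minimum at the reactant end of the path, by 0.2 kcal/mol, which counts as about the same, both in electronic energy in the gas phase.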